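Notes to self on a one-group swap. Two azides and one alkyne, straight from the drawings. The first azide is `C[Si](C)(C)[N:5]=[N+:9]=[N-:3]`, with the trimethylsilyl group on N5. The second is `CS(=O)(=O)[N:5]=[N+:9]=[N-:3]`, with the methylsulfonyl group on that same nitrogen. The alkyne is `c1cc(C[C:2]#[CH:7])co1`: C7 is the terminal carbon, and C2 carries the methylene arm to the furan ring. Drawn out for the trimethylsilyl member, the reaction is `C[Si](C)(C)[N:5]=[N+:9]=[N-:3].c1cc(C[C:2]#[CH:7])co1>>C[Si](C)(C)[n:5]1[n:9][n:3][c:2](Cc2ccoc2)[cH:7]1`. N5-C7 forms and N3-C2 forms. The product carries a new ring of five atoms. The group that changes sits directly on N5, an atom that gains a bond.

What would one look for from the structures alone? The forecaster reasoned that the methylsulfonyl group would pull density out of the azide and lower its unoccupied orbital. It thought the azide would then accept electrons better from the filled orbital of the alkyne. The forecaster judged that the trimethylsilyl group would do nothing to lower that orbital. It expected the methylsulfonyl member to have the lower barrier and put a figure on the gap.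

For the energies, unless something else is named, an energy here is an electronic energy at ωB97M-V/def2-TZVP on geometries from B3LYP-D3(BJ)/def2-SVP in the gas phase and a barrier is counted from the separated molecules. The blind forecast that the methylsulfonyl member would have the lower barrier holds: the barrier in electronic energy above the separated molecules at ωB97M-V/def2-TZVP//B3LYP-D3(BJ)/def2-SVP in the gas phase for the methylsulfonyl member, 19.4 kcal/mol, is lower than that for the trimethylsilyl member, 21.7 kcal/mol. Taking the two members side by side in the calculation, the barrier in electronic energy above the separated molecules at ωB97M-V/def2-TZVP//B3LYP-D3(BJ)/def2-SVP in the gas phase of the methylsulfonyl member lies 2.3 kcal/mol below that of the trimethylsilyl member. The blind forecast of 3.0 kcal/mol for the gap by which the methylsulfonyl member would lie below the other, both barriers taken in electronic energy above the separated molecules at ωB97M-V/def2-TZVP//B3LYP-D3(BJ)/def2-SVP in the gas phase, came out 0.7 kcal/mol too large, which counts as a hit. For comparison, the barrier in electronic energy above the separated molecules at B3LYP-D3(BJ)/def2-SVP in the gas phase for the methylsulfonyl member, 13.5 kcal/mol, is lower than that for the trimethylsilyl member, 16.4 kcal/mol.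

Now each transition state, bond by bond. For everything that follows, the charges are IAO charges and the bond orders are of Wiberg's kind, in the IAO basis, at B3LYP-D3(BJ)/def2-SVP. The bond to look at now is the one at the nitrogen that carries the group. The optimised structures have N5-C7 at 2.16 Å at the transition state of the trimethylsilyl member and N5-C7 at 2.19 Å at the transition state of the methylsulfonyl member. At the terminal nitrogen the new bond is N3-C2, and the two members are about the same in the N3-C2 distance and the charge on C2, all at the transition state.

How evenly do the two new bonds come along in each member? At the transition state of the trimethylsilyl member, N5-C7 and N3-C2 are about equally far along, and at the transition state of the methylsulfonyl member, N3-C2 and N5-C7 are about equally far along. The transition state is early in both members.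

Then the end of the step. The two products are `C[Si](C)(C)n1cc(Cc2ccoc2)nn1` and `CS(=O)(=O)n1cc(Cc2ccoc2)nn1`. Comparing these ends of the path, the reaction energy in electronic energy between the separate, relaxed molecules of the two sides at ωB97M-V/def2-TZVP//B3LYP-D3(BJ)/def2-SVP in the gas phase for the methylsulfonyl member, -67.9 kcal/mol, is higher than that for the trimethylsilyl member, -69.0 kcal/mol.

Back to the transition states, and to the atoms that are bonding. Start with the nitrogen that bears the group: the charge on N5 at the transition state of the methylsulfonyl member, -0.46 e, is more negative than that at the transition state of the trimethylsilyl member, -0.43 e. At the carbon that bonds to it, the charge on C7 at the transition state of the trimethylsilyl member, -0.21 e, is more negative than that at the transition state of the methylsulfonyl member, -0.18 e. Over at the other end of the azide, the charge on N3 at the transition state of the trimethylsilyl member, -0.20 e, is more negative than that at the transition state of the methylsulfonyl member, -0.11 e.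

Does the charge on N3 at the transition state go along with the barrier in this pair?

In this pair the lower barrier in electronic energy above the separated molecules at ωB97M-V/def2-TZVP//B3LYP-D3(BJ)/def2-SVP in the gas phase goes with the less negative charge on N3 at the transition state.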